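The trifluoromethyl member: `C/[N:8]=[C:5](\C(F)(F)F)[O:9][c:4]1ccccc1>>C[N:8]([C:5](C(F)(F)F)=[O:9])[c:4]1ccccc1`

The cyanomethyl member: `C/[N:8]=[C:5](\CC#N)[O:9][c:4]1ccccc1>>C[N:8]([C:5](CC#N)=[O:9])[c:4]1ccccc1`

The two reactions drawn here belong to one class: read from left to right, each is a Chapman rearrangement.

Same in both: a phenyl ring bound through its carbon C4 to O9, O9 on C5, C5 double-bonded to N8, and a methyl group on N8. Each reactant is an imidate, an aryl ester of an imidic acid. The change is the same too: C4-N8 forms and C4-O9 breaks, and the phenyl ring ends up on nitrogen. In the same step, C5-N8 drops to a single bond and O9-C5 rises to a double bond.

The one group that differs stands on C5. In the trifluoromethyl member it is a carbon with three fluorines; in the cyanomethyl member it is a methylene carrying a cyano group. C5 is bonded to N8 and O9 and is no end of C4-N8 or C4-O9. Note for later: the changed group sits next to the two atoms that trade the phenyl ring, on the carbon between them. Its own bond to C5 stays whole in both reactions.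

Each product is an amide with C5 as carbonyl carbon, O9 as carbonyl oxygen, and N8 carrying methyl and phenyl: a trifluoroacetamide from the trifluoromethyl member, a cyanoacetamide from the cyanomethyl member.

Either member's barrier starts from the reactant at its lowest located minimum; a gap is called only where it is larger than 1.0 kcal/mol; the energies in both media rest on the geometries optimised in the gas phase; the barriers are told in electronic energy, all of them at B3LYP-D3(BJ)/def2-SVP. The trifluoromethyl member's barrier stands at 43.7 kcal/mol and the cyanomethyl member's at 42.5 kcal/mol in the gas phase; the cyanomethyl member's is the lower by 1.2 kcal/mol. In a conductor-like polarizable continuum model of acetonitrile one finds a barrier of 41.8 kcal/mol for the trifluoromethyl member and of 41.5 kcal/mol for the cyanomethyl member; with 0.3 kcal/mol between the two, the barriers are too close to call. Between the gas phase and the conductor-like model of acetonitrile the two barriers move by -1.9 kcal/mol (the trifluoromethyl member) and -1.0 kcal/mol (the cyanomethyl member); the gap, the cyanomethyl member's barrier less the trifluoromethyl member's, goes from -1.2 kcal/mol to -0.3 kcal/mol: a move of 0.9 kcal/mol. Taking the counted pairs of the class together, 178 pairs of 132 reactions, by size, the median move is 2.1 kcal/mol for a barrier and 0.7 kcal/mol for a gap, and eight gaps of ten move by 1.6 kcal/mol or less; of the 99 pairs whose gap is called in the gas phase, the order is kept in the conductor-like model of acetonitrile by 77, turned round by none and too close to call for 22; the count holds this pair too. Should a further pair of this class come up, the estimate of the gap in the conductor-like model of acetonitrile is the gap in the gas phase, to within 1.6 kcal/mol in eight cases of ten; the barriers themselves move at least twice as far: 2.1 kcal/mol in the median against 0.7 kcal/mol; how true the continuum model is lies outside these numbers. The gap of this pair moves by 0.9 kcal/mol, which lies within the 1.6 kcal/mol of eight in ten; and the order that is called in the gas phase cannot be called in the conductor-like model of acetonitrile.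

How often such an estimate holds was counted on some computed cases of the class; for further cases it may hold less often.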